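In `C[C:7](F)=[CH2:2]` the double bond runs between C7 and C2. C7 carries a methyl group and a fluorine, while C2 is a plain methylene end. The partner, `C[C:4](=[O:1])[O:3][OH:10]`, has a peroxide link O3-O10 whose outer oxygen O10 bears H10, and the carbonyl oxygen O1 sits on the same carbon C4 as O3.

What has to happen? The products `C[C@@:7]1(F)[CH2:2][O:10]1` and `C[C:4](=[O:3])[OH:1]` answer from their drawings. C2-O10 and C7-O10 form and close a three-membered ring. O10-O3 breaks, O10-H10 breaks, and H10-O1 forms. C2-C7 and C4-O1 drop to single bonds, and C4-O3 rises to a double bond.

How high would the climb be, judged from the structures alone? The forecaster reasoned that the methyl group on C7 should enrich the double bond and ease the transfer of oxygen. It thought the fluorine on the same carbon would pull the other way by induction, and that its lone pairs would give back only part of this. The forecaster concluded that the barrier should lie somewhat above that of a simple alkyl-substituted alkene.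

And the reaction energy? The forecaster argued that a weak peroxide bond would be traded for two strong carbon-oxygen bonds and a stable acid. It expected a strong release of energy, with the fluorine on the ring carbon helping slightly.

A convention comes before any number: what follows is electronic energy at ωB97M-V/def2-TZVP on geometries from B3LYP-D3(BJ)/def2-SVP in the gas phase wherever nothing else is named, with each barrier counted from the separated molecules.

The saddle point stands at a barrier in electronic energy above the separated molecules at ωB97M-V/def2-TZVP//B3LYP-D3(BJ)/def2-SVP in the gas phase that comes to 24.6 kcal/mol. On the height, the blind forecast of 19.0 kcal/mol for the barrier in electronic energy above the separated molecules at ωB97M-V/def2-TZVP//B3LYP-D3(BJ)/def2-SVP in the gas phase lies 5.6 kcal/mol under the calculated value. The blind forecast of -52.0 kcal/mol for the reaction energy in electronic energy between the separate, relaxed molecules of the two sides at ωB97M-V/def2-TZVP//B3LYP-D3(BJ)/def2-SVP in the gas phase lies 1.1 kcal/mol over the calculated value and counts as a hit.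

What do vibrations do to this figure? With zero-point energy the computed result is a barrier in electronic energy with zero-point energy above the separated molecules at ωB97M-V/def2-TZVP//B3LYP-D3(BJ)/def2-SVP in the gas phase that comes to 24.3 kcal/mol. For the next kind, going from electronic energy to enthalpy at B3LYP-D3(BJ)/def2-SVP in the gas phase moves the barrier, counted from the separated molecules, by 0.3 kcal/mol, which counts as about the same.

What does free energy change? Here going from electronic energy to free energy (harmonic, 1 atm) at B3LYP-D3(BJ)/def2-SVP in the gas phase raises the barrier, counted from the separated molecules, by 10.4 kcal/mol. The same saddle point is then quoted with a barrier in free energy (harmonic, 1 atm) above the separated molecules at ωB97M-V/def2-TZVP//B3LYP-D3(BJ)/def2-SVP in the gas phase that comes to 35.0 kcal/mol.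

How are the softest vibrations to be handled? In the treatment after Grimme each vibration's entropy lies between that of a harmonic oscillator and that of a free rotor, closer to the rotor the softer the vibration is, while zero-point energy and enthalpy stay harmonic. Handled this way, the step has a barrier in free energy (low modes after Grimme, 1 atm) above the separated molecules at ωB97M-V/def2-TZVP//B3LYP-D3(BJ)/def2-SVP in the gas phase that comes to 36.2 kcal/mol.

Which standard state is meant? Changing it while keeping the harmonic entropies yields a barrier in free energy (harmonic, 1 M) above the separated molecules at ωB97M-V/def2-TZVP//B3LYP-D3(BJ)/def2-SVP in the gas phase that comes to 33.1 kcal/mol. With Grimme's handling of the soft vibrations the calculation arrives at a barrier in free energy (low modes after Grimme, 1 M) above the separated molecules at ωB97M-V/def2-TZVP//B3LYP-D3(BJ)/def2-SVP in the gas phase that comes to 34.3 kcal/mol.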